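Hydrogen is the one group on each carbon of the alkyne, and two ring oxygens flank the boron of its partner: `[CH:8]#[CH:2].c1ccc2c(c1)O[BH:9]O2>>c1ccc2c(c1)O[B:9]([CH:8]=[CH2:2])O2`. The step drawn here, read from left to right, is a hydroboration of an alkyne by a free monomeric borane, boron and hydrogen adding to one side over four centres. The alkyne is ethyne, `[CH:8]#[CH:2]`, with C8 and C2 joined by a triple bond; each carbon bears one hydrogen, and the two ends are alike as drawn. The borane, `[BH:9]1Oc2ccccc2O1`, holds its boron, B9, in a five-membered ring of boron, two oxygens and two carbons, and those two carbons also belong to a benzene ring. The third bond of B9 goes to H9, and B9 carries no formal charge. Two bonds form in this step and one breaks. B9-H9 breaks, which takes H9 from boron. C8-B9 forms and joins the alkyne to the boron. C2-H9 forms at the other alkyne carbon. The product, `[CH2:2]=[CH:8][B:9]1Oc2ccccc2O1`, is new in its carbon-carbon double bond C8-C2, which stands in place of the triple bond; C8 now bears B9 and one hydrogen, and C2 bears two hydrogens, one of them the former H9, as a methylene end. In this class two molecules meet at the saddle point; its barriers here are measured from the separated molecules, at B3LYP-D3(BJ)/def2-SVP, on that level's own geometries and harmonic frequencies, each gas ideal at 1 atm, 298.15 K. To the electronic barrier are added the changes in zero-point energy and thermal enthalpy and the entropy term, which is minus the temperature times the change in entropy. This step's barrier goes from 30.1 kcal/mol in electronic energy to 39.8 kcal/mol in free energy: by +9.7 kcal/mol. +10.2 kcal/mol is the entropy term by itself: where two molecules moved and turned freely, one unit does so at the saddle point, and the rest has become vibration. 76 steps counted for the class: a median correction of +13.5 kcal/mol, four in five between +10.9 kcal/mol and +14.5 kcal/mol; this step's correction lies under that range. With only the electronic barrier of a further step in hand: add 13.5 kcal/mol, keep 2.6 kcal/mol as margin; at least four of five counted steps lay inside. On this step the rule predicts 43.6 kcal/mol, the calculation finds 39.8 kcal/mol, 3.8 kcal/mol away, outside the margin.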